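`c1c([C@@]2(c3c(cc(cc3Cl)Cl)NC2=O)NC([CH2:2][C@@H:7]2[CH2:3][N:5]([CH2:6][CH2:1][CH2:8]2)[CH2:4]C)=O)ccc(c1Cl)Cl` Begin at the chlorinated oxindole, whose ring carbon also carries a dichlorophenyl ring and an amide nitrogen. From that nitrogen the amide carbonyl leads to C2, and C2 joins C7 of a saturated ring that contains a single nitrogen, N5. That ring is the moving part, and it runs C6-C1-C8-C7-C3-N5, with N5 closing back to C6 and carrying the ethyl group through C4. The step is a piperidine ring leaving its chair. C2 on C7 is axial and C4 on N5 is equatorial in the starting chair. Coordinates and energies were taken from OrbMol v2, which is a neural network potential.

The forecaster began from the ordinary climb of a saturated ring from chair to twist, and judged torsion a little easier here, as N5 has shorter bonds to carbon and carries no hydrogen. It saw that the start was not the ring's best chair: the large amide arm on C7 was axial, with gauche contacts on one side only, as the axial partner at N5 was a lone pair. A twist form, it reasoned, would relieve part of that strain and pull both energies down slightly. Against this, the arm pointed the amide hydrogen toward the lone pair on N5, and an internal hydrogen bond in the gas phase could stabilise the start. Straining that contact in the transition region would push the barrier back up, though a twist form could recover much of it, with arm and lone pair staying roughly parallel. The ethyl group was left to ride along, the aryl and oxindole unit sat far away, and the forecaster judged that these effects roughly cancelled, leaving values near those of the plain ring.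

The scale is gas-phase electronic energy, from the starting form, if nothing else is said. The path crosses a saddle point 11.1 kcal/mol above the start in electronic energy. A single initial conformer underlies the barrier. The guess for the barrier in electronic energy, 9.8 kcal/mol, came out 1.3 kcal/mol too low. The computation yields a barrier of 11.0 kcal/mol in free energy at 298 K, Grimme's treatment of low modes. A chair stands at the start and a boat-like form at the end. The total pucker of the ring is 0.57 Å in the chair, 0.59 Å at the saddle point and 0.77 Å in the boat-like form. The angle sum at N5 moves from about 330° through 332° in the transition structure to about 335°. The step ends 7.0 kcal/mol above its start in electronic energy. For end minus start in electronic energy the guess was 4.8 kcal/mol, 2.2 kcal/mol too low. In free energy at 298 K, the end minus the start is 6.4 kcal/mol. The profile also carries 4.1 kcal/mol in electronic energy for the reverse step. The potential imitates ωB97M-V in def2-TZVPD. A chair with an axial group need not be the lower of the ring's two chairs. This is the first leg of a ring inversion; the way on to the other chair was not computed.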